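I start from what is drawn. The methyl member is `C/[CH:5]=[C:9](/C)[C:4](N)=[CH2:8]`, and it closes to `C[CH:5]1[CH2:8][C:4](N)=[C:9]1C`. The hydrogen member is `C/[CH:5]=[CH:9]\[C:4](N)=[CH2:8]`, and it closes to `C[CH:5]1[CH2:8][C:4](N)=[CH:9]1`. In both, C4 carries the amino group, C5 carries a methyl group, and C8 is a methylene end. C5-C8 forms. That ties the two ends of the chain, and the reacting atoms make a ring of four atoms at the transition state. C4-C8 drops to a single bond. C9-C5 drops to a single bond. C4-C9 rises to a double bond.

Where is the one change? It sits on C9. C9 is bonded to C5 and to C4, and it is no end of the new bond. I note that and move on.

What would one say from the structures alone? The forecaster reasoned that a methyl group on C9 would stabilise the developing double bond between C4 and C9 by alkyl donation. It thought the transition state should already carry some character of the cyclobutene, so that this help would reach the barrier. The forecaster judged that the amino group, common to both, would not discriminate between the members. It reasoned that the extra methyl would add nothing much in contact with its neighbours. The forecaster expected the methyl member to have the lower barrier, with a small gap.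

Now I need energies, and I fix the convention: energies are given in electronic energy at ωB97M-V/def2-TZVP//B3LYP-D3(BJ)/def2-SVP in the gas phase, unless something else is named, and a barrier is counted from the minimum at the reactant end of the path. On the direction: the blind forecast that the methyl member would have the lower barrier holds: the barrier in electronic energy above the minimum at the reactant end of the path at ωB97M-V/def2-TZVP//B3LYP-D3(BJ)/def2-SVP in the gas phase for the hydrogen member, 46.3 kcal/mol, is higher than that for the methyl member, 45.2 kcal/mol. The blind forecast of 1.3 kcal/mol for the gap by which the methyl member would lie below the other, both barriers taken in electronic energy above the minimum at the reactant end of the path at ωB97M-V/def2-TZVP//B3LYP-D3(BJ)/def2-SVP in the gas phase, came out 0.2 kcal/mol too large, which counts as a hit. I write the difference down plainly: the barrier in electronic energy above the minimum at the reactant end of the path at ωB97M-V/def2-TZVP//B3LYP-D3(BJ)/def2-SVP in the gas phase of the methyl member lies 1.1 kcal/mol below that of the hydrogen member.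

Next I look at the two transition states. The bond to ask about is the one that closes the ring. In the optimised structures, C5-C8 at the transition state of the hydrogen member, 2.19 Å, and that bond at the transition state of the methyl member, 2.20 Å, are about the same. As for the place on the path, the transition state is central in both members.

Where does each step end? The computed end points say that the reaction energy in electronic energy between the minima at the two ends of the path at ωB97M-V/def2-TZVP//B3LYP-D3(BJ)/def2-SVP in the gas phase for the methyl member, 3.5 kcal/mol, is lower than that for the hydrogen member, 4.9 kcal/mol.

One check remains, the geometry's own level. There the methyl member has a barrier of 43.3 kcal/mol in electronic energy above the minimum at the reactant end of the path at B3LYP-D3(BJ)/def2-SVP in the gas phase for the methyl member. The hydrogen member comes to a barrier of 45.2 kcal/mol in electronic energy above the minimum at the reactant end of the path at B3LYP-D3(BJ)/def2-SVP in the gas phase for the hydrogen member.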